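`c1[cH:1][c:6](-[c:7]2[c:9]3c(nc(Nc4cc(c(c(c4)OC)OC)OC)[o:10]3)cc[cH:4]2)[c:5](cc1)-[c:3]1c[nH]n[cH:2]1`

I start with the rings. A benzene ring is fused to a five-membered oxazole ring, and together they make a benzoxazole core. The oxazole carbon between oxygen O10 and the ring nitrogen carries an amino link. That link leads out to a benzene ring with three methoxy groups side by side. On the other end of the core, at C7, a single bond reaches C6 of a second benzene ring. That ring holds a pyrazole through the single bond C5-C3. I count four ring systems in a chain and one fused pair within it.

Here it is: `c1[cH:1][c:6](-[c:7]2[c:9]3c(nc(Nc4cc(c(c(c4)OC)OC)OC)[o:10]3)cc[cH:4]2)[c:5](cc1)-[c:3]1c[nH]n[cH:2]1`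

The neural network potential OrbMol v2 produced both geometries and energies.

I fix my eye on C6-C7, the bond joining the core to the middle benzene ring.

The motion is a turn around the bond between two aromatic rings, by way of the flat form.

Now I list the neighbours of that bond. Next to the axis, C5 bears an aryl ring, C1 bears a hydrogen, C9 belongs to a fused ring and C4 bears a hydrogen.

The drawing leaves me several questions. Which atoms meet when the two rings share a plane? How tight is the edge with the pyrazole? How tight is the edge with O10? Does the pyrazole stay still? Does the angle at C6 move? What does the whole turn cost?

I take them in order. In the flat form C5 lines up with C4, and C1 with C9. The angle between the two ring planes goes from about 60° before the turn to 0° at the saddle point and to about 55° after the turn. The torsion C5-C6-C7-C9 is -179° in the transition state.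

Next I check the edge with the pyrazole. Where C5 passes C4, the nearest approach is C3···H4 at 2.20 Å. On the edge where C1 faces C9, the closest contact at the transition state is H1···O10 at 2.02 Å. The group joined through C5-C3 turns as well. The angle C5-C6-C7 reads 125° in the transition structure, against 122° before the turn and 122° after the turn.

The potential approximates ωB97M-V in def2-TZVPD.

Now I turn to the energies.

Barriers start from the first minimum, in gas-phase electronic energy.

The path from start to end passes over a 9.3 kcal/mol barrier.

The path was followed from a single starting conformer.

I compare the two ends of the path. The end minus the start comes to 0.6 kcal/mol, and the two count as level.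

One thing remains for my notes.

A second flat form, C5 beside C9, was left out.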